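At the reactant end of the path, before any bond has started to change, the whole step stands as drawn: `CC(C)[C@:11]12[CH:9]=[CH:2][C@H:10]([CH2:7][CH2:5]1)[C:8](C#N)=[C:1]2C#N>>CC(C)[c:11]1[cH:9][cH:2][cH:10][c:8](C#N)[c:1]1C#N.[CH2:7]=[CH2:5]`. The step drawn here, read from left to right, is a retro-Diels-Alder loss of an alkene from a bicyclooctadiene to an arene.

The reactant `CC(C)[C@:11]12[CH:9]=[CH:2][C@H:10]([CH2:7][CH2:5]1)[C:8](C#N)=[C:1]2C#N` is a bicyclic molecule with two bridgehead carbons, C11 and C10, joined by three bridges of two carbons each. In one bridge, C9 and C2 are joined by a drawn double bond, with C9 bonded to C11 and C2 bonded to C10. In the second, C1 and C8 are also joined by a drawn double bond, with C1 bonded to C11 and C8 bonded to C10. The third bridge is saturated: C5 and C7 are two methylene carbons joined by the single bond C7-C5, with C5 bonded to C11 and C7 bonded to C10.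

The substituents fall unevenly on this frame. C11 carries an isopropyl group and no hydrogen, whereas C10 carries one hydrogen. C1 and C8 each carry a cyano group, so one cyano group stands next to each bridgehead. C9 and C2 each carry one hydrogen. The two bonds of the saturated bridge to the bridgeheads therefore end on different carbons: C11-C5 on the carbon with the isopropyl group, C10-C7 on the carbon with the hydrogen.

Two bonds break in this step, C11-C5 and C10-C7, and none forms between atoms that were apart. C7-C5 rises to a double bond, and the two methylene carbons leave as ethene, `C=C`. The other six carbons, C11, C9, C2, C10, C8 and C1, already make up a six-membered ring in the reactant, and that ring remains as the ring of the arene `CC(C)[c:11]1[cH:9][cH:2][cH:10][c:8](C#N)[c:1]1C#N`. Within it, C11-C9, C11-C1, C2-C10 and C10-C8 are drawn single in the reactant and gain double-bond character, while C9-C2 and C8-C1 are drawn double and give up part of theirs. The bonds to the isopropyl group, to the two cyano groups and to the hydrogens stay in place. In the arene, the isopropyl group on C11 and the cyano groups on C1 and C8 stand on three neighbouring ring carbons, and C9, C2 and C10 each bear a hydrogen.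

Energies are electronic, at B3LYP-D3(BJ)/def2-SVP in the gas phase, counted from the minimum at the reactant end of the path; how far a bond has come means the share made of its change in Wiberg bond order between the path's two ends. The barrier comes to 28.3 kcal/mol, the reaction energy to -4.3 kcal/mol. The saddle point has C11-C5 at 2.15 Å (bond order 0.44) and C10-C7 at 2.06 Å (bond order 0.49). On the mean the two breaking bonds have come 51% of their way at the saddle point; the 108 steps of its class computed alike show a median of 51%, eight of ten between 49% and 52%: this step lies at that median. Of these steps the half with a reaction energy of -5.2 kcal/mol or under has its saddle points at a median of 50%, the other half at 52%: in this class the bonds have come less far at the saddle points of the more downhill steps; this step is of the less downhill half. Beside two other classes computed alike, from the most downhill on, each with its median reaction energy and the median of how far the bonds have come at its saddle points: 68 steps of the kind a diimide reduction of an alkyne: -89.5 kcal/mol, 15%; 371 steps of the kind a [2+2] cycloaddition of a ketene with a carbonyl compound to a beta-lactone: -30.4 kcal/mol, 34%; this step's own class, 108 steps: -5.2 kcal/mol, 51%. Eight of ten or more of the steps of this step's class keep within 2 points of its median; allow for as much on a next step of the class; less far the more downhill that next step is.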